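`O=[C:5]=[CH:7]Br.C[CH:1]=[O:9]>>C[C@@H:1]1[C@@H:7](Br)[C:5](=O)[O:9]1`

`O=[C:5]=[CH:7]Br.COC(=O)[CH:1]=[O:9]>>COC(=O)[C@@H:1]1[C@@H:7](Br)[C:5](=O)[O:9]1`

As drawn, from left to right, either reaction is a [2+2] cycloaddition of a ketene with a carbonyl compound to a beta-lactone.

Common to both reactions is the ketene partner, bromoketene: C5 carries the ketene oxygen and is doubly bonded to C7, and C7 carries the bromine and one hydrogen. Common too is the reacting carbonyl group of the aldehyde partner, with C1 doubly bonded to O9. In both the methyl member and the methoxycarbonyl member, two bonds form: C7-C1 joins the ketene carbon that bears bromine to the aldehyde carbon, and C5-O9 joins the central ketene carbon to the aldehyde oxygen. C7-C5 drops to a single bond, and C1-O9 drops to a single bond. The one change lies in the aldehyde partner. In the methyl member it is acetaldehyde, with a methyl group on C1. In the methoxycarbonyl member it is methyl glyoxylate, with a methoxycarbonyl group on C1. The varied group thus stands directly on an atom that takes up a new bond. Each product is a beta-lactone with a four-membered ring. Its ring atoms are C1, C7, C5 and O9, with the bromine on C7, a carbonyl oxygen on C5 and the varied group on C1.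

Each structure is the one optimised at B3LYP-D3(BJ)/def2-SVP, whatever the level of its energy; every barrier below is an electronic energy in the gas phase; both members' barriers are counted from the separated molecules; two barriers that lie 1.0 kcal/mol or less apart count as too close to call.

At B3LYP-D3(BJ)/def2-SVP, the methyl member has a barrier of 13.8 kcal/mol and the methoxycarbonyl member one of 12.8 kcal/mol, a gap of 1.0 kcal/mol: too close to call.

At B3LYP-D3(BJ)/def2-TZVP the barrier is 16.3 kcal/mol for the methyl member and 15.2 kcal/mol for the methoxycarbonyl member; the methoxycarbonyl member's is the lower by 1.1 kcal/mol.

With the change of level the methyl member's barrier moves by +2.5 kcal/mol and the methoxycarbonyl member's by +2.4 kcal/mol; the methoxycarbonyl member's barrier less the methyl member's makes a gap of -1.0 kcal/mol before the change and of -1.1 kcal/mol after, a move of 0.1 kcal/mol.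

Among 461 counted pairs that 357 reactions of the class form, by size, the median move is 2.8 kcal/mol for a barrier and 0.4 kcal/mol for a gap, and eight gaps of ten move by 0.8 kcal/mol or less; the order that is called at B3LYP-D3(BJ)/def2-SVP, in 338 pairs, stands at B3LYP-D3(BJ)/def2-TZVP in 323, is turned round in none and is too close to call in 15; this pair is among those counted.

Should a further pair of this class come up, the estimate of the gap at B3LYP-D3(BJ)/def2-TZVP is the gap at B3LYP-D3(BJ)/def2-SVP, to within 0.8 kcal/mol in eight cases of ten; a single barrier is another matter: its median move, 2.8 kcal/mol, is at least twice the gap's, 0.4 kcal/mol; these numbers leave aside how near either level comes to the truth.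

The gap of this pair moves by 0.1 kcal/mol, which lies within the 0.8 kcal/mol that covers eight cases of ten; and an order that cannot be called at B3LYP-D3(BJ)/def2-SVP is called at B3LYP-D3(BJ)/def2-TZVP: the lower barrier is the methoxycarbonyl member's.

How often such an estimate holds was counted on some computed cases of the class; for further cases it may hold less often.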